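Two bonds have to be broken in `O=Cc1ccc([C:4]2=[CH:10][C:1](=[O:5])[C:6](=[O:9])[O:7]2)cc1>>O=Cc1ccc([C:4]([CH:10]=[C:1]=[O:5])=[O:7])cc1.[C-:6]#[O+:9]`, and none forms anew: O7-C6 and C6-C1.

As drawn, from left to right, this step is a loss of carbon monoxide from a furan-2,3-dione to an alpha-oxoketene.

What is the reactant? It is a five-membered ring of C4, C10, C1, C6 and O7, with O7 as the one ring oxygen. C4 and C10 are joined by a double bond. C1 carries O5 and C6 carries O9, each as a carbonyl oxygen, and C1 and C6 are neighbours, so the two carbonyl groups stand side by side in the ring. C6 is bonded to O7, and O7 closes the ring at C4.

What sits at the reacting atoms? C10 carries one hydrogen. C1 and C6 carry nothing beyond their ring bonds and their oxygens. C4 carries a benzene ring, and that benzene ring has an aldehyde group at the position opposite C4. Neither the benzene ring nor the aldehyde group has a bond among those that change.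

What does each broken bond do to the skeleton? The loss of O7-C6 opens the ring between the oxygen and the carbonyl carbon. The loss of C6-C1 cuts C6 and O9 away from the rest as a separate molecule, `[C-]#[O+]`.

What becomes of the bonds that remain? C6-O9 rises to a triple bond. O7-C4 rises to a double bond, C10-C4 drops to a single bond, and C1-C10 rises to a double bond. The other product, `[O:5]=[C:1]=[CH:10][C:4](=[O:7])c1ccc(C=O)cc1`, is an open chain: C4 now bears O7 as a ketone oxygen, and C1 is the ketene carbon between C10 and O5.

B3LYP-D3(BJ)/def2-SVP for energies, geometries and harmonic frequencies alike, an ideal gas at 298.15 K and 1 atm; in this class one molecule passes through the saddle point, and barriers count from the reactant at its lowest located minimum. Added here are the changes in zero-point energy and thermal enthalpy and the entropy term, which is minus the temperature times the change in entropy. The barrier goes from 28.1 kcal/mol in electronic energy to 23.7 kcal/mol in free energy: by -4.4 kcal/mol. One molecule keeps its translation and nearly all its rotation: the entropy term alone comes to -2.3 kcal/mol. 313 reactions of the class are counted: their median correction is -4.0 kcal/mol, and four of five run from -4.5 kcal/mol to -3.2 kcal/mol; here it lies inside that range. For a further reaction of the class: its electronic barrier less 4.0 kcal/mol, margin 0.8 kcal/mol: enough in at least four of five counted reactions. Here: 24.1 kcal/mol with the median correction, 23.7 kcal/mol by the calculation: 0.4 kcal/mol apart, inside the margin.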